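At the reactant end of the path stand two molecules, `[BH3-:6][NH+:9](COC)COC` and `C[CH:7]=[O:3]`. The boron compound has a nitrogen, N9, that carries two methoxymethyl groups, one hydrogen, H9, and a boron, B6; that boron carries three hydrogens, one of them H6. As drawn, N9 bears a plus charge and B6 a minus charge. The aldehyde has C7 carrying a methyl group and one hydrogen, and C7 is double-bonded to O3.

The step as drawn is `COC[NH+:9](COC)[BH3-:6].C[CH:7]=[O:3]>>COC[N:9](COC)[BH2:6].C[CH2:7][OH:3]`. The step drawn here, read from left to right, is a transfer of two hydrogens from an amine borane to a carbonyl group. H9 goes from N9 to O3, and H6 goes from B6 to C7. Two bonds form, H9-O3 and H6-C7, and two break, H9-N9 and B6-H6. C7-O3 drops to a single bond. On the product side stand `[BH2:6][N:9](COC)COC`, with boron and nitrogen still joined and neither carrying a formal charge, and `C[CH2:7][OH:3]`, where O3 holds the former H9 and C7 holds the former H6. The methyl group on C7 and the two methoxymethyl groups on N9 take no part in the bonds that change. What I want from the calculation is the place of the transition state, its height and the state of these four bonds there.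

The level is B3LYP-D3(BJ)/def2-SVP in the gas phase and the energies are given in electronic energy, unless something else is named; a barrier is counted from the complex of the two partners. By bond order is meant the Wiberg bond order in the IAO basis, by charge the IAO charge.

Look at H9 and O3, and at H6 and C7: in the calculation, at 2% of the stretch of the path in which the bonds change the electronic energy at B3LYP-D3(BJ)/def2-SVP in the gas phase is 4.5 kcal/mol above the complex of the two partners, with H9-O3 at 1.70 Å (bond order 0.09), H6-C7 at 2.04 Å (0.07), H9-N9 at 1.03 Å (0.79), B6-H6 at 1.24 Å (0.89).

Where does the transition state lie? The transition state lies at 46% of the stretch of the path in which the bonds change, and judged by how far the bond changes have come, the transition state is early.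

How long are H9-O3, H6-C7, H9-N9 and B6-H6 at that point? At 46% of the stretch of the path in which the bonds change the electronic energy at B3LYP-D3(BJ)/def2-SVP in the gas phase is 10.6 kcal/mol above the complex of the two partners, with H9-O3 at 1.38 Å (bond order 0.29), H6-C7 at 1.34 Å (0.47), H9-N9 at 1.14 Å (0.59), B6-H6 at 1.39 Å (0.47).

How high is that point? The calculation gives a 10.6 kcal/mol barrier in electronic energy above the complex of the two partners at B3LYP-D3(BJ)/def2-SVP in the gas phase. Beside it stands a 15.5 kcal/mol barrier in electronic energy above the complex of the two partners at ωB97M-V/def2-TZVP//B3LYP-D3(BJ)/def2-SVP in the gas phase. Along the path the bonds change in one stage.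

Now look at N9 and B6, the two atoms that carry H9 and H6 on the reactant side: at 99% of the stretch of the path in which the bonds change the electronic energy at B3LYP-D3(BJ)/def2-SVP in the gas phase is 7.7 kcal/mol below the complex of the two partners, with H9-O3 at 0.98 Å (bond order 0.79), H6-C7 at 1.11 Å (0.88), H9-N9 at 1.86 Å (0.08), B6-H6 at 1.97 Å (0.06). At 99% of that stretch the path is not yet at its end: the energy there lies 15.0 kcal/mol above the minimum at the product end of the path. The calculation finds a reaction energy in electronic energy between the minima at the two ends of the path at B3LYP-D3(BJ)/def2-SVP in the gas phase that comes to -22.7 kcal/mol.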